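The bonds that have to be made and broken run between the named atoms of `C/[CH:4]=[CH:7]\CO.C[C:2](=[O:6])[O:1][OH:10]>>C[C@H:4]1[C@@H:7](CO)[O:10]1.C[C:2]([OH:6])=[O:1]`. As drawn, from left to right, this step is an epoxidation of an alkene by a peracid (the Prilezhaev reaction). Three bonds have to be made, C4-O10, C7-O10 and H10-O6, and two have to be broken, O10-H10 and O10-O1. The alkene `C/[CH:4]=[CH:7]\CO` is an allylic alcohol of four carbons, and its double bond joins C4 and C7. C4 carries a methyl group and one hydrogen; C7 carries a hydroxymethyl group and one hydrogen. As drawn, these two groups stand cis across C4-C7. The peracid `C[C:2](=[O:6])[O:1][OH:10]` has a methyl group on C2, and C2 also carries the carbonyl oxygen O6 and the peroxy oxygen O1. O1 is linked to O10, and O10 bears H10, the one hydrogen of the peroxy group. O10 is the atom handed over to the alkene: O10-O1 breaks, O10-H10 breaks, and O10 ends up bonded to both C4 and C7. H10 passes to O6 in the same step. C4-C7 drops to a single bond, C2-O6 drops to a single bond, and O1-C2 rises to a double bond. The methyl groups and the hydroxymethyl group keep all their bonds. The epoxide `C[C@@H:4]1[O:10][C@@H:7]1CO` has a new three-membered ring of two carbons and one oxygen, with the methyl and hydroxymethyl groups cis on that ring. C4 and C7 each now bear O10 beside their hydrogen and their group. The other product, `C[C:2](=[O:1])[OH:6]`, is acetic acid, with O1 as its carbonyl oxygen and the former H10 on O6. Both barriers are electronic energies in the gas phase, counted from the separated molecules, on geometries from B3LYP-D3(BJ)/def2-SVP. 10.6 kcal/mol at B3LYP/def2-SVP, 6.3 kcal/mol at B3LYP-D3(BJ)/def2-SVP: this step's barrier moves by -4.3 kcal/mol between the two. Among the 149 steps of its class computed alike the median move is -4.3 kcal/mol; between -5.4 kcal/mol and -3.5 kcal/mol lie eight of ten: this step lies inside that span. For a next step of this class computed alike: add the class's median to the barrier at B3LYP/def2-SVP and allow for 1.1 kcal/mol: so near the sum came to the barrier at B3LYP-D3(BJ)/def2-SVP in eight of ten or more of these steps. Held against this step: the sum, 6.3 kcal/mol, lies 0.0 kcal/mol from the barrier at B3LYP-D3(BJ)/def2-SVP, 6.3 kcal/mol: inside the allowance.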